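Swap one group on an azide, tert-butyl for methylsulfonyl: what becomes of the barrier to its ring closure with an alkyne, and of the two new bonds? The tert-butyl member is drawn as `CC(C)(C)[N:7]=[N+:5]=[N-:9].FC(F)(F)[C:4]#[CH:1]>>CC(C)(C)[n:7]1[n:5][n:9][cH:1][c:4]1C(F)(F)F`, the methylsulfonyl member as `CS(=O)(=O)[N:7]=[N+:5]=[N-:9].FC(F)(F)[C:4]#[CH:1]>>CS(=O)(=O)[n:7]1[n:5][n:9][cH:1][c:4]1C(F)(F)F`. The alkyne in both is `[CH:1]#[C:4]C(F)(F)F`. Read off the drawings, two bonds form, N7-C4 and N9-C1. The product in each case holds a five-membered ring of three nitrogens and two carbons. The group that differs stands directly on N7, an atom that gains a bond; C4, the other end of that bond, carries the trifluoromethyl group.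

A sceptic has three things to ask. Does the swap touch the barrier at all? If it does, is the bond at N7 the one that differs between the two transition states, or N9-C1 at the other end of the azide, or both? And does the end of the step differ too?

The drawings settle none of this. An energy needs its definition before it is quoted: unless something else is named, barriers are counted from the separated molecules and given in electronic energy, in the gas phase, at ωB97M-V/def2-TZVP//B3LYP-D3(BJ)/def2-SVP. In the calculation, from the tert-butyl member to the methylsulfonyl member the barrier in electronic energy above the separated molecules at ωB97M-V/def2-TZVP//B3LYP-D3(BJ)/def2-SVP in the gas phase goes up by 3.4 kcal/mol, from 16.4 kcal/mol to 19.8 kcal/mol.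

A barrier alone leaves the structures open, and the saddle points have to be inspected. The bonds need a definition as well: by bond order is meant the Wiberg bond order in the IAO basis, at B3LYP-D3(BJ)/def2-SVP. Begin at the atom that carries the group. How long is N7-C4 in the two optimised structures? N7-C4 at the transition state of the methylsulfonyl member, 2.16 Å, is shorter than that bond at the transition state of the tert-butyl member, 2.22 Å. Does the change reach the other end of the azide, to N9-C1? N9-C1 at the transition state of the methylsulfonyl member, 2.13 Å, is longer than that bond at the transition state of the tert-butyl member, 2.09 Å.

Inside the tert-butyl member, the two bonds can be set beside each other: N7-C4 at the transition state of the tert-butyl member, 2.22 Å, is longer than N9-C1, 2.09 Å. Does a gap in length mean a gap in progress? For that the bond orders have to be consulted: at the transition state of the tert-butyl member, N9-C1 and N7-C4 are about equally far along. Now the methylsulfonyl member: at the transition state of the methylsulfonyl member, N9-C1 and N7-C4 are about equally far along.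

What of the position of the saddle point along the path? The transition state is early in both members. And do the members part in how much bond change has been made, or in how evenly it is shared? The two members are about the same in the mean share of their change in bond order that the two forming bonds have made and the synchronicity, all at the transition state.

Where does each step end, once the ring is closed? The reaction energy in electronic energy between the separate, relaxed molecules of the two sides at ωB97M-V/def2-TZVP//B3LYP-D3(BJ)/def2-SVP in the gas phase for the tert-butyl member, -75.1 kcal/mol, is lower than that for the methylsulfonyl member, -64.8 kcal/mol.

One question is left: does the difference between the barriers depend on the method behind the energies? The barrier in electronic energy above the separated molecules at B3LYP-D3(BJ)/def2-SVP in the gas phase for the tert-butyl member, 9.7 kcal/mol, is lower than that for the methylsulfonyl member, 12.5 kcal/mol.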